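Which bonds change in the step `C/[N:9]=[CH:4]/[O:7][C:1](=O)c1ccncc1>>C[N:9]([CH:4]=[O:7])[C:1](=O)c1ccncc1`, and how high is its barrier?

In the reactant `C/[N:9]=[CH:4]/[O:7][C:1](=O)c1ccncc1`, N9 carries a methyl group and a double bond to C4. C4 carries one hydrogen and a single bond to O7. O7 is bonded to C1, the carbonyl carbon of an ester group, and C1 also bears a pyridine ring, attached through the ring carbon opposite the ring nitrogen. N9 and C1 are linked through the chain of C4 and O7.

The step drawn here, read from left to right, is a Mumm rearrangement.

At C1, N9-C1 forms and O7-C1 breaks: C1 is bonded to N9 in place of O7. At C4, C4-O7 rises to a double bond and C4-N9 drops to a single bond. In the product `C[N:9]([CH:4]=[O:7])[C:1](=O)c1ccncc1`, N9 bears three groups: the methyl group, a formyl group built from C4 and O7, and the pyridine carbonyl group at C1.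

The class here is one where one molecule passes through the saddle point; the barriers stand above the reactant at its lowest located minimum, and B3LYP-D3(BJ)/def2-SVP, gas phase, supplied energies, geometries and harmonic frequencies. Vibrations keep half a quantum each even at absolute zero: the zero-point energy; its change on the way to the saddle point goes into the barrier. In electronic energy the barrier is 22.0 kcal/mol, with zero-point energy 21.2 kcal/mol: this step's correction comes to -0.8 kcal/mol. With 155 of the class's steps counted the median correction is -0.8 kcal/mol; four in five range from -1.1 kcal/mol to -0.6 kcal/mol; the step told here lies inside that range. The electronic barrier of a further step, lowered by 0.8 kcal/mol, estimates the barrier with zero-point energy; the margin, 0.3 kcal/mol, was enough for at least four in five counted steps. Here: 22.0 kcal/mol less 0.8 kcal/mol leaves 21.2 kcal/mol, against 21.2 kcal/mol computed: 0.0 kcal/mol apart, inside the margin.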